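Start with the drawing. In `CC(C)/[CH:6]=[S+:4]/[O-:1]` the carbon end C6 carries an isopropyl group and one hydrogen, S4 in the middle has the formal plus charge, and O1 at the far end has the formal minus charge. In `CCC[CH:9]=[CH2:8]` the propyl group sits on C9, and C8 is a bare methylene end.

Two choices make the fork. The first is regiochemistry: which alkene carbon goes to which end of the dipole. With the substituted carbon at oxygen, C6-C8 and O1-C9 form, as in `CC(C)/[CH:6]=[S+:4]/[O-:1].CCC[CH:9]=[CH2:8]>>CCC[C@@H:9]1[O:1][S:4][C@H:6](C(C)C)[CH2:8]1`. With the substituted carbon at carbon, C6-C9 and O1-C8 form, as in `CC(C)/[CH:6]=[S+:4]/[O-:1].CCC[CH:9]=[CH2:8]>>CCC[C@@H:9]1[C@@H:6](C(C)C)[S:4][O:1][CH2:8]1`. The second choice is endo or exo, with propyl as the reference group. That makes four paths from the same two molecules, and each one closes a ring of five atoms: `CCC[C@H]1C[C@@H](C(C)C)SO1` for endo substituted carbon at oxygen, `CCC[C@@H]1C[C@@H](C(C)C)SO1` for exo substituted carbon at oxygen, `CCC[C@H]1COS[C@@H]1C(C)C` for exo substituted carbon at carbon, `CCC[C@@H]1COS[C@@H]1C(C)C` for endo substituted carbon at carbon.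

From the structures alone the forecaster reasoned that C6 would be the electrophilic end of the dipole. It argued that C8 would be the better nucleophilic partner for C6, and that C9 would be best matched to O1. The forecaster thought that joining C6 to C9 would set propyl right beside isopropyl on neighbouring ring atoms. The forecaster expected that both paths with the substituted carbon at oxygen would sit below both paths with it at carbon. It reasoned that an alkyl group would have nothing to gain from the endo arrangement. Within each regiochemistry the forecaster expected that exo would sit slightly below endo. The forecaster expected that the exo path at oxygen would have the smallest barrier and the endo path at carbon the largest.

Unless something else is named, an energy here is an electronic energy at ωB97M-V/def2-TZVP on geometries from B3LYP-D3(BJ)/def2-SVP in the gas phase, and a barrier is counted from the separated molecules. Concerning the sequence of the four, the blind forecast that the barriers would rise in the order the exo substituted carbon at oxygen path, the endo substituted carbon at oxygen path, the exo substituted carbon at carbon path and the endo substituted carbon at carbon path does not hold: in rising order of the barrier in electronic energy above the separated molecules at ωB97M-V/def2-TZVP//B3LYP-D3(BJ)/def2-SVP in the gas phase: the endo substituted carbon at oxygen path, 17.3 kcal/mol; the exo substituted carbon at oxygen path, 18.6 kcal/mol; the exo substituted carbon at carbon path, 21.8 kcal/mol, and the endo substituted carbon at carbon path, 21.9 kcal/mol, about the same.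

The pair at oxygen comes next. The endo substituted carbon at oxygen path is favoured over the exo substituted carbon at oxygen path, of the paths computed. In numbers, the barrier in electronic energy above the separated molecules at ωB97M-V/def2-TZVP//B3LYP-D3(BJ)/def2-SVP in the gas phase of the exo substituted carbon at oxygen path lies 1.3 kcal/mol above that of the endo substituted carbon at oxygen path. Across the regiochemistry, the barrier in electronic energy above the separated molecules at ωB97M-V/def2-TZVP//B3LYP-D3(BJ)/def2-SVP in the gas phase of the exo substituted carbon at carbon path lies 4.5 kcal/mol above that of the endo substituted carbon at oxygen path. The remaining comparison: the barrier in electronic energy above the separated molecules at ωB97M-V/def2-TZVP//B3LYP-D3(BJ)/def2-SVP in the gas phase of the endo substituted carbon at carbon path lies 4.6 kcal/mol above that of the endo substituted carbon at oxygen path.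

How do the four transition states differ? Bond orders and charges are the tools for that, and the charges are IAO charges and the bond orders are of Wiberg's kind, in the IAO basis, at B3LYP-D3(BJ)/def2-SVP. How far along are the new bonds? The transition state is early in all four paths. For the pair at oxygen, the two forming bonds have made 34% of their change in bond order on average at the transition state of the endo substituted carbon at oxygen path, and the two forming bonds have made 34% of their change in bond order on average at the transition state of the exo substituted carbon at oxygen path. For the pair at carbon, the two forming bonds have made 36% of their change in bond order on average at the transition state of the exo substituted carbon at carbon path, and the two forming bonds have made 36% of their change in bond order on average at the transition state of the endo substituted carbon at carbon path.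

And how evenly do the two new bonds share that change? In rising order of the synchronicity at the transition state: the endo substituted carbon at oxygen path, 0.79; the exo substituted carbon at oxygen path, 0.85; the endo substituted carbon at carbon path, 0.93, and the exo substituted carbon at carbon path, 0.95, about the same. Looking at one case, at the transition state of the exo substituted carbon at carbon path, C6-C9 and O1-C8 are about equally far along.

Charges next, with one path from each regiochemistry. The dipole carbon shows a charge of -0.26 e on C6 at the transition state of the endo substituted carbon at oxygen path, and then a charge of -0.27 e on C6 at the transition state of the exo substituted carbon at carbon path. The alkene carbons of the endo substituted carbon at oxygen path show a charge of -0.30 e on C8 at the transition state of the endo substituted carbon at oxygen path and a charge of -0.05 e on C9. Those of the exo substituted carbon at carbon path show a charge of -0.16 e on C9 at the transition state of the exo substituted carbon at carbon path and a charge of -0.20 e on C8. At the oxygen end all four paths can be set side by side: in rising order of the charge on O1 at the transition state: the endo substituted carbon at oxygen path, -0.75 e, and the exo substituted carbon at oxygen path, -0.74 e, about the same; the endo substituted carbon at carbon path, -0.70 e, and the exo substituted carbon at carbon path, -0.70 e, about the same.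

Does the charge on O1 at the transition state go along with the barrier?

Among the four paths, in every pair that differs in both, the lower barrier in electronic energy above the separated molecules at ωB97M-V/def2-TZVP//B3LYP-D3(BJ)/def2-SVP in the gas phase goes with the more negative charge on O1 at the transition state; in one further pair the barrier differs though that charge does not.

Now the reaction energies. In rising order of the reaction energy in electronic energy between the separate, relaxed molecules of the two sides at ωB97M-V/def2-TZVP//B3LYP-D3(BJ)/def2-SVP in the gas phase: the endo substituted carbon at oxygen path, -38.9 kcal/mol, and the exo substituted carbon at oxygen path, -38.0 kcal/mol, about the same; the exo substituted carbon at carbon path, -36.1 kcal/mol; the endo substituted carbon at carbon path, -34.2 kcal/mol.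

Does the reaction energy go along with the barrier?

Among the four paths, in every pair that differs in both, the lower barrier in electronic energy above the separated molecules at ωB97M-V/def2-TZVP//B3LYP-D3(BJ)/def2-SVP in the gas phase goes with the lower reaction energy between the separate, relaxed molecules of the two sides; in one further pair the barrier differs though the reaction energy does not.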